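`CC(C)(C)[N@@H+:7]([O-:1])[C:3](N)=O`

C3-O1 and N7-C3 are the two bonds to make and break in `CC(C)(C)[N@@H+:7]([O-:1])[C:3](N)=O>>CC(C)(C)[NH:7][O:1][C:3](N)=O`. A class here gathers steps in which the same bonds change; in this step a carbon-oxygen bond forms and a carbon-nitrogen bond breaks; its fellow members are steps that start from one molecule, from a public data set, recomputed here. The class takes in which changing bonds share an atom and leaves out all else in a structure; in size the members go up to 10 non-hydrogen atoms. The reactant is one neutral molecule with two formal charges on neighbouring atoms. N7 is the positive centre and holds four different groups: a tert-butyl group, a hydrogen, O1 and C3. Its configuration is specified in the drawing, which makes N7 a stereocentre. O1 is the negative end, bonded to N7 alone. C3 is the carbon of a primary amide: besides N7 it carries a doubly bonded oxygen and an amino group. The two changing bonds share C3, and N7 and O1 are directly bonded, so the three reacting atoms form the connected chain O1, N7, C3. In the step, N7-C3 breaks and C3 takes up O1 as its new partner. New in the product, an isomer of the reactant, is the C3-O1 bond: O1 now bridges N7 and C3, and C3 has become the carbon of a carbamate. N7 is uncharged and bears the tert-butyl group, its hydrogen and O1, with no stereocentre drawn. Neither formal charge remains. Both barriers are electronic energies in the gas phase, counted from the minimum at the reactant end of the path, on geometries from B3LYP-D3(BJ)/def2-SVP. This step's barrier reads 24.0 kcal/mol at B3LYP-D3(BJ)/def2-SVP and 21.5 kcal/mol at ωB97M-V/def2-TZVP, a move by -2.5 kcal/mol. For that change the class's median is +0.6 kcal/mol over 145 steps computed alike; eight of ten lie between -2.4 kcal/mol and +2.8 kcal/mol; this step lies under the lower end of that span. A median move of +0.6 kcal/mol is less than the scatter around it: the allowance counts for more than the median; for a next step of this class computed alike, add the class's median to its barrier at B3LYP-D3(BJ)/def2-SVP and allow 3.0 kcal/mol either way for the barrier at ωB97M-V/def2-TZVP: eight of ten or more of the counted steps lay inside. With nothing added this step's barriers at B3LYP-D3(BJ)/def2-SVP and at ωB97M-V/def2-TZVP lie 2.5 kcal/mol apart; the sum with the median, 24.6 kcal/mol, is 3.1 kcal/mol off, outside the allowance; on this step the median added makes the miss larger, not smaller. This step is itself among the 145 steps counted.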